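Here you have an ethoxy group on one end of a carbon-carbon double bond and, on the carbon next to the other end, an azide group: `CCO/[CH:9]=[CH:6]/[CH2:8][N:7]=[N+:3]=[N-:1]>>CCO[C@H:9]([CH:6]=[CH2:8])[N:1]=[N+:3]=[N-:7]`. As drawn, from left to right, this step is a [3,3]-sigmatropic shift of an allylic azide (Winstein rearrangement).

Take the reactant atom by atom. What does C9 carry? The oxygen of the ethoxy group, one hydrogen and the double bond to C6. C6 carries one hydrogen and links that double bond to C8. C8 is a methylene carbon, with two hydrogens and N7 of the azide. Along the azide the chain runs N7, N3, N1: N7 is formally neutral, N3 carries the formal plus charge, and the free end, N1, carries the formal minus charge. The ethoxy group and C8 are drawn on opposite sides of the C6-C9 double bond.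

Which bonds change? N1, the free end of the azide, becomes attached to C9, the carbon with the ethoxy group: N1-C9 forms. At the other end of the chain, N7-C8 breaks. Between them, C8-C6 rises to a double bond and C6-C9 drops to a single bond. And the azide itself? N7-N3 and N3-N1 are drawn double on both sides of the arrow; what the drawing does show is the formal minus charge standing on N7, the new free end, with N1 formally neutral.

What is new in the product, `[CH2:8]=[CH:6][C@H:9]([N:1]=[N+:3]=[N-:7])OCC`? C9 now bears four different groups, the ethoxy oxygen, a hydrogen, N1 and C6, and is drawn with a defined configuration, while C8 has become the methylene end of a vinyl group.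

Geometries from B3LYP-D3(BJ)/def2-SVP; on them electronic energies in the gas phase, barriers from the reactant at its lowest located minimum. This step's barrier reads 21.5 kcal/mol at B3LYP-D3(BJ)/def2-SVP and 25.2 kcal/mol at ωB97M-V/def2-TZVP, a move by +3.7 kcal/mol. The 46 steps of its class computed alike show +2.6 kcal/mol in the median for that change, eight of ten between +2.3 kcal/mol and +3.3 kcal/mol: this step lies over the upper end of that span. For a next step of this class computed alike: add the class's median to the barrier at B3LYP-D3(BJ)/def2-SVP and allow for 0.7 kcal/mol: in eight of ten or more of these steps the sum lay that near the barrier at ωB97M-V/def2-TZVP. This step's own sum, 24.1 kcal/mol, misses its barrier at ωB97M-V/def2-TZVP by 1.1 kcal/mol: more than the allowance; with nothing added the two barriers lie 3.7 kcal/mol apart; this step is itself among the 46 steps counted.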